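The bonds to be made and broken stand in the drawn reaction `FC(F)(F)c1cccc([CH2:7][C:5]Cl)c1>>FC(F)(F)c1cccc(/[CH:7]=[CH:5]/Cl)c1`: H7-C5 forms and H7-C7 breaks. The step drawn here, read from left to right, is a 1,2-shift of hydrogen in a singlet carbene. The reactant `FC(F)(F)c1cccc([CH2:7][C:5]Cl)c1` is a benzene ring with two substituents in a meta relationship. One is the trifluoromethyl group. The other is a two-carbon side chain, and its two carbons are the reacting atoms. C7 is the carbon attached directly to the ring. It is a methylene carbon with four bonds as drawn: to the ring, to C5, to H7 and to another hydrogen. C5 is the carbene carbon at the end of the chain. It is bonded to C7 and to a chlorine atom, and those two single bonds are all that it has; it bears no hydrogen. The chlorine therefore stands on the very atom that receives H7. The trifluoromethyl group stands on neither reacting carbon: one ring position separates the ring carbon that bears it from the ring carbon that bears C7. The bonds within the ring, the bonds of the trifluoromethyl group and the carbon-chlorine bond are the same in both drawings. The changes lie in the side chain alone. In the product `FC(F)(F)c1cccc(/[CH:7]=[CH:5]/Cl)c1`, C7-C5 rises to a double bond. C7 now bears the ring and one hydrogen, C5 bears the chlorine and the former H7, and the ring and the chlorine are drawn trans across the new double bond. Electronic energies in the gas phase, barriers from the reactant at its lowest located minimum; both levels on geometries from B3LYP-D3(BJ)/def2-SVP. Between B3LYP-D3(BJ)/def2-SVP and ωB97M-V/def2-TZVP this step's barrier moves by -0.4 kcal/mol: from 8.9 kcal/mol to 8.5 kcal/mol. The 117 steps of its class computed alike show +0.8 kcal/mol in the median for that change, eight of ten between -0.7 kcal/mol and +2.2 kcal/mol: this step lies inside that span. What to allow for on a next step of this class computed alike: 1.5 kcal/mol around the barrier at B3LYP-D3(BJ)/def2-SVP with the class's median added, as in eight of ten or more of these steps. For this step too the sum came within the allowance: 9.7 kcal/mol, 1.2 kcal/mol from its barrier at ωB97M-V/def2-TZVP; with nothing added the two barriers lie 0.4 kcal/mol apart; this step is itself among the 117 steps counted.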